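The forecaster thought first of a shift of one carbon from one end of the cyano group to the other. I start there too, with the drawing. The reactant is `C[C@H]1C[C@H]1C#N`, with labels `C[C@H]1C[C@H:2]1[C:5]#[N:3]`. A three-membered carbon ring carries a methyl group on one ring carbon and the cyano group on a neighbouring one. That neighbouring ring carbon is C2. The cyano carbon is C5 and its nitrogen is N3. The product is `[C-:5]#[N+:3][C@@H:2]1C[C@@H]1C`. Here C2 is bonded to N3, N3 carries a formal positive charge, and C5 sits at the end with a formal negative charge. Two bonds change. C2-C5 breaks. C2-N3 forms. The reacting atoms make a ring of three atoms at the transition state.

Now the forecast, step by step. The forecaster pictured C2 side-on to the cyano unit, and it thought that C2 would be held weakly by both ends at once. The forecaster reasoned that the cost should be large because the bond to the cyano carbon would have to stretch before bonding to nitrogen develops. It reasoned further that nitrogen should be the poorer partner for carbon, so the product was expected to lie above the reactant. The forecaster mistakenly thought the ring could ease the positive character on C2 (a cyclopropane ring stabilises positive charge on an attached carbon, not on one of its own), but it expected that help to be limited. From this it guessed its barrier.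

On position, the forecaster reasoned that a product above the reactant should pull the transition state toward the product side. It expected a late transition state. It therefore expected the breaking bond to be stretched beyond the forming one, and it expected both to be long.

I commit to that picture and turn to the calculation. Geometry comes before energy. At the start the calculation gives C2-C5 measuring 1.44 Å at the reactant end of the path. At the far side it gives C2-N3 measuring 1.40 Å at the product end of the path. Between them sits the saddle point, and there the calculation gives lengths of 1.83 Å for C2-N3 and 1.69 Å for C2-C5 at the transition state. The saddle point has a single imaginary frequency of 433i cm-1. What moves in that mode? The calculation says that of the stretching of the two forming and breaking bonds in the imaginary mode, C2-N3 makes up 82%.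

Next, how far have the bonds gone? A convention is needed here: bond orders are Wiberg bond orders in the IAO basis and charges are IAO charges, at B3LYP-D3(BJ)/def2-SVP. The calculation gives a bond order of 0.43 for C2-N3 at the transition state and a bond order of 0.65 for C2-C5. In terms of progress, the two forming and breaking bonds have made 41% of their change in bond order on average. The calculation also gives a synchronicity of 0.99 at the transition state. As for the shape of the route, the path runs in one stage.

Was there a charged pair? I look at the charges on C2. The calculation gives a charge of -0.17 e on C2 at the reactant end of the path and a charge of -0.03 e on C2 at the transition state. For the cyano carbon it gives a charge of 0.13 e on C5 at the reactant end of the path and a charge of -0.09 e on C5 at the transition state.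

Now the energies. The convention stands once: what follows is electronic energy at ωB97M-V/def2-TZVP on geometries from B3LYP-D3(BJ)/def2-SVP in the gas phase wherever nothing else is named, with each barrier counted from the minimum at the reactant end of the path. The calculation gives a 60.8 kcal/mol barrier in electronic energy above the minimum at the reactant end of the path at ωB97M-V/def2-TZVP//B3LYP-D3(BJ)/def2-SVP in the gas phase. For the two ends it gives a reaction energy of 21.7 kcal/mol in electronic energy between the minima at the two ends of the path at ωB97M-V/def2-TZVP//B3LYP-D3(BJ)/def2-SVP in the gas phase.

Then the verdicts, one guess at a time. On the height: the blind forecast of 58.0 kcal/mol for the barrier in electronic energy above the minimum at the reactant end of the path at ωB97M-V/def2-TZVP//B3LYP-D3(BJ)/def2-SVP in the gas phase came out 2.8 kcal/mol too low. On the forming bond: the blind forecast of 1.82 Å for C2-N3 at the transition state came out 0.01 Å too short, which counts as a hit. On the breaking bond: the forecast of 1.90 Å for C2-C5 came out 0.21 Å too long. On where the saddle point lies: the blind forecast that the transition state would be late does not hold: the transition state is central.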